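The labels in `[CH:1]#[N+:9][NH-:6].C[C:4]#[C:5]C#N>>C[c:4]1[nH:6][n:9][cH:1][c:5]1C#N` name the bonds to be made and the bonds to be changed: C1-C5 and N6-C4 are the two new bonds, and C1-N9 and C5-C4 are the two bonds drawn as triple that give way to ring bonds. As drawn, from left to right, this step is a 1,3-dipolar cycloaddition of a nitrile imine to an alkyne. The nitrile imine `[CH:1]#[N+:9][NH-:6]` is a chain of three atoms apart from its hydrogens: C1, N9 and N6. C1 carries one hydrogen and is triple-bonded to N9. N9 bears the formal positive charge and is singly bonded to N6. N6 bears the formal negative charge and carries one hydrogen. Both ends of this chain therefore hold a hydrogen as their one substituent, and these two ends, C1 and N6, are the atoms that take on new partners. The alkyne `C[C:4]#[C:5]C#N` has its reacting triple bond between C4 and C5. C4 carries a methyl group and C5 a cyano group, whose own triple bond stays as drawn on both sides of the reaction. The two ends of the alkyne are therefore different, and the drawn pairing is specific: C1 meets C5, the carbon with the cyano group, and N6 meets C4, the carbon with the methyl group. The product `C[c:4]1[nH:6][n:9][cH:1][c:5]1C#N` is a five-membered ring of three carbons and two adjacent nitrogens, closed by the new bonds C1-C5 and N6-C4. The formal charges are gone as drawn. N6 and C1 each still bear a hydrogen, N9 bears none, and the methyl and cyano groups stand on neighbouring ring carbons. On geometries from B3LYP-D3(BJ)/def2-SVP throughout: electronic energies in the gas phase, with barriers from the separated molecules. +1.8 kcal/mol: by so much this step's barrier moves from B3LYP-D3(BJ)/def2-SVP, 5.6 kcal/mol, to B3LYP-D3(BJ)/def2-TZVP, 7.4 kcal/mol. Its class, 103 steps computed alike, has a median of +2.5 kcal/mol for that change, with eight of ten from +2.0 kcal/mol to +3.6 kcal/mol: this step lies under the lower end of that span. The barrier at B3LYP-D3(BJ)/def2-SVP with the class's median added came within 1.1 kcal/mol of the barrier at B3LYP-D3(BJ)/def2-TZVP in eight of ten or more of these steps: allow for as much on a next step of the class. For this step the sum is 8.1 kcal/mol and the barrier at B3LYP-D3(BJ)/def2-TZVP 7.4 kcal/mol: 0.7 kcal/mol apart, within the allowance.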